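`Br[C+]([CH:5]=[CH2:8])[CH:1]=[CH2:4]>>BrC1=[CH:1][CH2:4][CH2:8][CH+:5]1` and `c1cc([C+]([CH:5]=[CH2:8])[CH:1]=[CH2:4])co1>>c1cc(C2=[CH:1][CH2:4][CH2:8][CH+:5]2)co1`

One class holds both reactions shown: taken from left to right as drawn, either one is a 4 pi electrocyclic ring closure of a pentadienyl cation.

One group separates the two reactions: the bromo member carries a bromine atom at the spot where the 3-furyl member carries a 3-furyl ring. On the left-hand side of each stands an open-chain cation, whose central carbon bears the formal positive charge, the changed group and two vinyl arms. On the right-hand side stands a five-membered carbon ring with one formal positive charge.

The same bonds change in both members. The right-hand side has a bond that the left-hand side lacks: C8-C4, which joins the ends of the two arms and closes the ring. C1-C4 drops to a single bond, and C8-C5 drops to a single bond. The bond between the central carbon and C1, drawn single on the left-hand side, is drawn double on the right-hand side. The formal positive charge moves from the central carbon to C5.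

On the left-hand side the changed group sits on the central carbon, next to C1 and C5 and two bonds from C4 and C8. On the right-hand side it stays on that carbon, now a ring atom at one end of the double bond to C1.

Reaction energies are ranked with their signs, the more negative being the lower, and not ranked at 1.0 kcal/mol or less apart; the four numbers rest on the structures optimised at B3LYP-D3(BJ)/def2-SVP, on which the harmonic frequencies are computed at the same level; both reaction energies are defined alike: the difference between the reactant and the product, each at its lowest located minimum, with the left-hand side subtracted; what is compared throughout is the reaction energy at B3LYP-D3(BJ)/def2-SVP in the gas phase; in the free energies the temperature is 298.15 K and each molecule is an ideal gas at 1 atm.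

The reaction energies in electronic energy are -11.5 kcal/mol (the bromo member) and -7.4 kcal/mol (the 3-furyl member), so that the bromo member lies 4.1 kcal/mol lower.

In free energy the reaction energy of the bromo member is -10.3 kcal/mol and that of the 3-furyl member -6.9 kcal/mol: a difference of 3.4 kcal/mol, and the bromo member lies lower.

The difference, the 3-furyl member's reaction energy less the bromo member's, is itself a reaction energy: that of a formal exchange, the 3-furyl member's reaction run forwards and the bromo member's run backwards.

As the kind of energy changes, the bromo member's reaction energy shifts by +1.2 kcal/mol, the 3-furyl member's by +0.5 kcal/mol; that takes the difference from +4.1 kcal/mol to +3.4 kcal/mol: a change of 0.7 kcal/mol.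

From 33 reactions of this class 46 pairs were formed and counted: the median sizes are 1.1 kcal/mol for the shift of a reaction energy and 0.5 kcal/mol for the change of a difference; in eight pairs out of ten the change stays at 1.1 kcal/mol or less; 44 pairs can be ranked in electronic energy, and in free energy the ranking is unchanged in 43, reversed in none and lost, as too close, in 1; the pairs counted for the class include this pair.

Given a further pair from this class, estimate the difference in free energy by the one in electronic energy; eight times out of ten the two lie within 1.1 kcal/mol; in 43 of the 44 ranked pairs the lower member stays the same; one reaction energy alone shifts by 1.1 kcal/mol in the median, at least double the 0.5 kcal/mol of a difference; whether the harmonic treatment is right in itself, these counts do not say.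

Held against that rule, this pair's difference changes by 0.7 kcal/mol, within the rule's 1.1 kcal/mol; in electronic energy as in free energy, the lower reaction energy belongs to the bromo member.

How often such an estimate holds was counted on some computed cases of the class; for further cases it may hold less often.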